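`C/[N:8]=[N+:9](\C)[N-:3]C(=O)C(F)(F)F.C[CH:7]=[CH2:2]>>C[N:8]1[N:9](C)[N:3](C(=O)C(F)(F)F)[C@@H:7](C)[CH2:2]1`

`C/[N:8]=[N+:9](\C)[N-:3]C(=O)C(F)(F)F.COC(=O)O[CH:7]=[CH2:2]>>COC(=O)O[C@@H:7]1[N:3](C(=O)C(F)(F)F)[N:9](C)[N:8](C)[CH2:2]1`

As drawn, from left to right, either reaction is a 1,3-dipolar cycloaddition of an azimine to an alkene.

The methyl member and the methoxycarbonyloxy member share one azimine, a chain of three nitrogen atoms: N8, N9 and N3. N8 carries a methyl group and is joined to N9 by a double bond. N9 carries a second methyl group and a formal positive charge. N3 carries a formal negative charge and a trifluoroacetyl group, bonded through its carbonyl carbon. Each alkene has a double bond C2-C7, with C2 as an unsubstituted methylene end. In both members two bonds form, N8-C2 and N3-C7, while N8-N9 drops to a single bond and C2-C7 drops to a single bond. The one group that is changed sits on C7, an atom that gains a bond. In the methyl member, C7 bears a methyl group and the alkene is propene. In the methoxycarbonyloxy member, C7 bears a methoxycarbonyloxy group, attached through an oxygen atom, and the alkene is vinyl methyl carbonate. Each product is a neutral saturated ring of five atoms, N8, N9, N3, C7 and C2, with the three nitrogen atoms in a row. N3 keeps its trifluoroacetyl group, N8 and N9 keep their methyl groups, and C7, a stereocentre as drawn, holds the changed group beside N3.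

At 1.0 kcal/mol or less a gap counts as too close to call; the barriers are told at B3LYP-D3(BJ)/def2-SVP, in the gas phase, all of them; the geometries come from B3LYP-D3(BJ)/def2-SVP for both kinds of energy, the harmonic frequencies from the same level; the two barriers have one kind of zero: the separated molecules; a zero-point-corrected energy holds the electronic energy and the zero-point energy of the harmonic vibrations.

The methyl member comes to a barrier of 4.5 kcal/mol in electronic energy, the methoxycarbonyloxy member to one of 4.0 kcal/mol: 0.5 kcal/mol apart, and so too close to call.

The barriers in the zero-point-corrected energy are 6.4 kcal/mol for the methyl member and 5.2 kcal/mol for the methoxycarbonyloxy member: the methoxycarbonyloxy member has the lower one, by 1.2 kcal/mol.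

With the change of the kind of energy the methyl member's barrier moves by +1.9 kcal/mol and the methoxycarbonyloxy member's by +1.2 kcal/mol; taken as the methoxycarbonyloxy member's barrier less the methyl member's, the gap is -0.5 kcal/mol in electronic energy and -1.2 kcal/mol in the zero-point-corrected energy, a move of 0.7 kcal/mol.

For the 189 pairs counted in this class, which 162 reactions make up, the sizes of the moves have these medians: 1.7 kcal/mol for a barrier, 0.2 kcal/mol for a gap; for eight of ten gaps the move is 0.4 kcal/mol or less; among the 117 pairs with a called gap in electronic energy the order is the same in the zero-point-corrected energy for 112, the other way round for none and too close to call for 5; this pair is one of those counted.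

If a further pair of this class is in question, carry the gap over from electronic energy to the zero-point-corrected energy unchanged and allow 0.4 kcal/mol, which covers eight cases of ten; a single barrier is another matter: its median move, 1.7 kcal/mol, is at least twice the gap's, 0.2 kcal/mol; these numbers are on the change of the kind of energy alone, not on how true the harmonic treatment is.

For this pair the gap's move is 0.7 kcal/mol: beyond the 0.4 kcal/mol of eight in ten; the order of the two is too close to call in electronic energy and called in the zero-point-corrected energy, with the methoxycarbonyloxy member the lower.

How often such an estimate holds was counted on some computed cases of the class; for further cases it may hold less often.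

With the geometries unchanged, a better level, ωB97M-V/def2-TZVP, gives electronic barriers of 12.6 kcal/mol for the methyl member and 11.9 kcal/mol for the methoxycarbonyloxy member.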